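How close can somebody get to this barrier and to the two changing bonds with nothing but the drawn structures?

Take a forecaster who saw the structures, the bonds that change, the level and the medium. It saw no number of the calculation. Let us look at the same drawing: `c1c[c:4]([O-:7])c(C)nc1NC(c1c(sc(C)n1)Nc1cccnc1)=O.c1cc(ccc1[CH2:1][Br:5])F>>c1cc(ccc1[CH2:1][O:7][c:4]1ccc(NC(c2c(sc(C)n2)Nc2cccnc2)=O)nc1C)F.[Br-:5]`

As drawn, the step is an SN2 attack on an alkyl halide by an aryloxide.

Read the drawing slowly. The substrate carries its negative charge on O7, and O7 is bonded to the ring carbon C4. That ring is a pyridine with a methyl group on the carbon next to C4. In the fluorobenzyl bromide, C1 is a methylene carbon bonded to Br5 and to the fluorinated ring. Between the two sides, the bond O7-C1 forms and the bond C1-Br5 breaks. In the products O7 is bonded to C1, and Br5 is a bromide ion.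

Now follow the reasoning from these structures. The forecaster pictured O7 attacking C1 from the back side and expelling bromide. The forecaster reasoned that the ring would spread the charge of O7 and make it a softer and weaker nucleophile. The forecaster assumed that the methyl group beside O7 would leave the oxygen unblocked. The forecaster argued that the ring on C1 should help by stabilising a transition state with its charge spread out. The forecaster judged bromide to be a good leaving group. It expected a clearly exothermic step and so an early to moderately early transition state. It expected C1-Br5 to be stretched at the saddle point and O7-C1 to be long there. The forecaster guessed a value for the barrier and a value for each of these two bonds.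

Now we can turn to the calculation.

Both geometries and energies stem from the neural network potential OrbMol v2.

Keep one convention in mind: gas-phase free energy (298 K, 1 atm, low modes treated after Grimme) is meant, measured from the complex of both partners, save where noted.

In the calculation, this step has an 11.0 kcal/mol barrier. The blind forecast of 13.0 kcal/mol for the barrier was 2.0 kcal/mol too high. The path was traced from a single initial conformer.

Next, let us ask how far the bonds have changed at the transition state.

GFN2-xTB supplied charges and Wiberg bond orders.

The optimised structure has an O7-C1 bond order of 0.27 at the saddle point, a C1-Br5 bond order of 0.51 and a C4-O7 bond order of 1.32. The three atoms of the substitution stand at an angle O7-C1-Br5 of 166° at the saddle. As for the two partners, the substrate has given up charge at the transition state, and the fluorobenzyl bromide has taken up charge at the transition state.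

Now the lengths. The fluorobenzyl bromide in the reactant has a C1-Br5 length of 1.98 Å at the reactant end of the path, and the saddle point has C1-Br5 of length 2.42 Å in the transition structure. The guess of 2.37 Å for C1-Br5 lay 0.05 Å too short.

For the new bond, the product has O7-C1 of length 1.45 Å at the product end of the path, and the saddle point has O7-C1 at 2.10 Å at the transition state. The guess of 2.03 Å for O7-C1 lay 0.07 Å too short. The potential imitates ωB97M-V in def2-TZVPD.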